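The bonds that have to be made and broken, named by their atom labels, are read from the drawing: `O=c1o[cH:4][cH:1][cH:5][cH:9]1.COC(=O)[C:8]#[C:3]C(F)(F)F>>COC(=O)[C:8]1=[C:3](C(F)(F)F)[C@H:9]2C(=O)O[C@@H:4]1[CH:1]=[CH:5]2`. The step drawn here, read from left to right, is a Diels-Alder reaction of a 2-pyrone with an alkyne.

On the left stand two molecules. The pyrone is a six-membered ring of five carbons and one oxygen, and the ring carbon next to that oxygen carries a carbonyl oxygen outside the ring. From the ring oxygen, the four ring carbons that bear hydrogen run C4, C1, C5, C9, and C9 is bonded to the carbonyl carbon. In the alkyne, C8 and C3 share the triple bond; C8 bears a methyl ester group and C3 a trifluoromethyl group.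

On the right stands a single molecule, a bridged bicyclic lactone. C9-C3 forms, joining the pyrone carbon beside the carbonyl carbon to the alkyne carbon with the trifluoromethyl group. C4-C8 forms, joining the pyrone carbon beside the ring oxygen to the alkyne carbon with the ester group. The drawing breaks no link between two atoms outright; the other changes are changes of bond multiplicity. C3-C8, a triple bond in the alkyne, is a double bond in the product, with the trifluoromethyl group and the ester group at its two ends. C1-C4 drops to a single bond, C9-C5 drops to a single bond, and C5-C1 rises to a double bond. C4 now carries its hydrogen, the ring oxygen, C1 and C8. C9 carries its hydrogen, the carbonyl carbon, C5 and C3. Both are drawn with a defined configuration.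

The geometries come from B3LYP-D3(BJ)/def2-SVP and stay the same at both levels; reaction energies are differences between the separate, relaxed molecules of the two sides; the comparison is of electronic energies in the gas phase. For this step the calculation gives a reaction energy of -35.3 kcal/mol at B3LYP/def2-SVP and of -45.4 kcal/mol at B3LYP-D3(BJ)/def2-SVP; the shift is -10.1 kcal/mol. Over 389 counted steps of this class, the shift has a median of -9.0 kcal/mol, eight of ten from -10.6 kcal/mol to -7.8 kcal/mol; this step is among those counted and lies inside that span. On a further step of the class, take 9.0 kcal/mol off its reaction energy at B3LYP/def2-SVP to estimate the one at B3LYP-D3(BJ)/def2-SVP, usually to within 1.6 kcal/mol (how far the span above reaches from its median); the margin tells how well the one level can stand in for the other in this class, not how accurate either is. Worked on this step, -35.3 kcal/mol less 9.0 kcal/mol makes -44.3 kcal/mol; the value computed at B3LYP-D3(BJ)/def2-SVP is -45.4 kcal/mol; 1.1 kcal/mol apart, inside the margin.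

How often such an estimate holds was counted on some computed cases of the class; for further cases it may hold less often.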